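`C[Si](C)(C)O[C:3](C)(C)[C:2](=O)[N:8]=[N+:4]=[N-:6]>>C[Si](C)(C)O[C:3](C)(C)[N:8]=[C:2]=O.[N:4]#[N:6]`

`CC[C:3](C)(C)[C:2](=O)[N:8]=[N+:4]=[N-:6]>>CC[C:3](C)(C)[N:8]=[C:2]=O.[N:4]#[N:6]`

The pair shown is made of two reactions of a single class: each time, from left to right as drawn, a Curtius rearrangement.

The trimethylsiloxy member and the ethyl member share the same working end. On the left-hand side of each stands one molecule, an acyl azide: C3 carries two methyl groups and the carbonyl carbon C2, and C2 is bound to the azide chain N8, N4, N6. On the right-hand side of each stand two molecules, an isocyanate and a molecule of nitrogen built from N4 and N6. The new bond on the right-hand side is C3-N8, which joins the isocyanate group to C3. C3-C2 is gone, and so is N8-N4. C2-N8 rises to a double bond, and N4-N6, drawn double on the left-hand side, is a triple bond on the right-hand side. The one group that is changed is bound directly to C3, an atom whose bonds change, on both sides. In the trimethylsiloxy member it is the trimethylsiloxy group, attached through its oxygen. In the ethyl member it is the ethyl group, attached through its methylene carbon.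

Two reaction energies within 1.0 kcal/mol of each other are too close to call; otherwise the more negative one is named as the lower; a reaction energy is, for both members, the difference between the separate, relaxed molecules of the two sides, left-hand side subtracted from right-hand side; gas phase and electronic energy are common to the four reaction energies; the same structures, those optimised at B3LYP-D3(BJ)/def2-SVP, are used at both levels.

The reaction energies at M06-2X/def2-TZVP are -57.9 kcal/mol (the trimethylsiloxy member) and -54.7 kcal/mol (the ethyl member); the difference comes to 3.2 kcal/mol, and the lower value belongs to the trimethylsiloxy member.

At ωB97M-V/def2-TZVP the trimethylsiloxy member shows a reaction energy of -58.6 kcal/mol, the ethyl member one of -55.2 kcal/mol: the trimethylsiloxy member is lower in reaction energy by 3.4 kcal/mol.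

On paper, the ethyl member's reaction forwards and the trimethylsiloxy member's backwards add up to an exchange, whose energy is the ethyl member's reaction energy less the trimethylsiloxy member's.

The shifts from M06-2X/def2-TZVP to ωB97M-V/def2-TZVP are -0.7 kcal/mol (the trimethylsiloxy member) and -0.5 kcal/mol (the ethyl member); with its sign, the difference is +3.2 kcal/mol before and +3.4 kcal/mol after the change, 0.2 kcal/mol apart.

In this class, where 297 pairs of 203 reactions are counted, a reaction energy shifts by 0.2 kcal/mol in the median, a difference by 0.1 kcal/mol (sizes only); eight in ten differences change by 0.3 kcal/mol at most; 143 pairs can be ranked at M06-2X/def2-TZVP, and at ωB97M-V/def2-TZVP the ranking is unchanged in 138, reversed in none and lost, as too close, in 5; this pair is one of the pairs counted for the class.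

If a pair is a new one of this class, the difference at M06-2X/def2-TZVP is kept as the estimate at ωB97M-V/def2-TZVP, with 0.3 kcal/mol either way covering eight cases out of ten; in 138 of the 143 ranked pairs the lower member stays the same; one reaction energy alone shifts by 0.2 kcal/mol in the median, at least double the 0.1 kcal/mol of a difference; whether either level is right in itself, these counts do not say.

In this pair the difference changes by 0.2 kcal/mol, within the rule's 0.3 kcal/mol; the ranking is the same both times: the trimethylsiloxy member lies lower at M06-2X/def2-TZVP and at ωB97M-V/def2-TZVP.

How often such an estimate holds was counted on some computed cases of the class; for further cases it may hold less often.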